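Take the reaction `C[N:7]([C:1](=O)O)[CH2:4][N:6](C)C>>C[N:7]=[CH2:4].C[N:6](C)[C:1](=O)O`. How high is the barrier above the reactant, and which of the bonds N7-C1 and N6-C1 is further along at the transition state? Give the answer in the following convention. Bond orders (Wiberg, IAO basis) and IAO charges are ours, at B3LYP-D3(BJ)/def2-SVP on the geometries of the RGD1 data set. The saddle point and the energies are that set's own: electronic energies at B3LYP-D3/TZVP in the gas phase, each side as the set optimised it, each molecule on its own. The set assigned the saddle point to this reaction with a trained classifier, and it reports no path followed from it at a DFT level.

What has to be known to begin with is what the drawn structures say. In the reactant `C[N:7]([C:1](=O)O)[CH2:4][N:6](C)C`, N7 carries a methyl group, the carboxyl carbon C1 and the methylene carbon C4. C4 in turn is bonded to N6, which holds two methyl groups. In the products the carboxyl group stands on N6, and N7 and C4 make up a separate imine. So the bond N6-C1 forms, while N7-C1 breaks and C4-N6 breaks. The bond C4-N7 rises to a double bond.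

Which atoms have to meet at the saddle point? The reacting atoms C1, N7, C4 and N6 form a ring of four atoms there. What are the distances in that ring? The optimised saddle point has N6-C1 at 1.58 Å and N7-C1 at 2.00 Å and C4-N6 at 1.79 Å at the transition state.

How far has the carboxyl carbon changed partners? On the bond being made, N6-C1 has made 65% of its change in bond order. On the bond being given up, N7-C1 has made 70% of its change in bond order. Does that difference count as one bond being further along? By the computed bond orders, at the transition state, N7-C1 and N6-C1 are about equally far along.

What of the third bond? For it, C4-N6 has made 44% of its change in bond order at the transition state. The imine bond shows a C4-N7 bond order of 1.35.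

Where does the saddle point stand between the two sides? By these shares, this is a central transition state.

How high is the climb? The calculation finds a barrier above the reactant that comes to 64.5 kcal/mol. What does the step cost overall? The two sides differ by a 15.3 kcal/mol reaction energy. For the back reaction there is a reverse barrier of 49.1 kcal/mol above the separate products.

Answer: a barrier of 64.5 kcal/mol above the reactant at B3LYP-D3/TZVP; N7-C1 and N6-C1 equally far along at the transition state.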